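What sits at the reacting atoms, as drawn: `c1cnccc1-c1c2ccc(cc2[nH]c1-c1ccc(cc1)F)C1C[N:4](C)C1.N(C)C([CH2:6][Cl:7])=O>>CNC(=O)[CH2:6][N@+:4]1(C)C[C@H](c2ccc3c(-c4ccncc4)c(-c4ccc(F)cc4)[nH]c3c2)C1.[Cl-:7]`. The substrate holds a four-membered ring of one nitrogen and three carbons. That ring nitrogen is N4, neutral, with a methyl group and two ring carbons on it. In the chloroacetamide, C6 is a methylene carbon bonded to Cl7 and to the amide carbonyl carbon. N4-C6 forms and C6-Cl7 breaks. In the product N4 bears four carbons and a positive formal charge, and Cl7 stands alone as chloride. The change drawn is a displacement of halide from an alkyl halide by a tertiary amine.

The forecaster reasoned that two neutral molecules would have to create separated charge here. It argued that this should make the barrier high. It reasoned that the small ring would leave the lone pair on N4 exposed. It thought the carbonyl next to C6 would activate the displacement. It argued that the amide hydrogen might lean toward the departing chloride. These features should lower the barrier. The forecaster assumed that joining two molecules would add a free-energy cost on top of the electronic barrier.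

The forecaster pictured a late transition state, because charge separation should be costly. It reasoned that chloride would have to depart substantially before the ion pair could gain from electrostatic attraction. N4 should sit close to C6 there, and C6-Cl7 should be stretched well beyond a normal length.

Now the saddle point itself. GFN2-xTB yielded charges and Wiberg bond orders. The optimised structure has lengths of 2.01 Å for N4-C6 and 2.30 Å for C6-Cl7 in the transition structure. Beside those lengths stand a C6-Cl7 distance of 1.79 Å at the reactant end of the path and an N4-C6 distance of 1.49 Å at the path's end. The bonding at the saddle point comes out as N4-C6 with a bond order of 0.36 in the transition structure and C6-Cl7 with a bond order of 0.50. The guess of 1.98 Å for N4-C6 turned out 0.03 Å too short. The guess of 2.38 Å for C6-Cl7 turned out 0.08 Å too long.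

Then the height of the step. Barriers count from the separated molecules, in gas-phase free energy (low modes treated after Grimme, 298 K, 1 atm), except where stated. The origin of both energies and geometries is a neural network potential, OrbMol v2. The computation finds a 35.3 kcal/mol barrier. The blind guess of 27.0 kcal/mol for the barrier lay 8.3 kcal/mol too low. The path began from a single initial conformer. The potential mimics ωB97M-V with def2-TZVPD.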